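`Fc1ccc([C:3]#[N+:6][CH2-:4])cc1.C[C:8]#[C:2]c1ccoc1>>C[C:8]1=[C:2](c2ccoc2)[C:3](c2ccc(F)cc2)=[N:6][CH2:4]1`

`[CH:3]#[N+:6][CH2-:4].C[C:8]#[C:2]c1ccoc1>>C[C:8]1=[C:2](c2ccoc2)[CH:3]=[N:6][CH2:4]1`

Taken from left to right as drawn, each of the two reactions is a 1,3-dipolar cycloaddition of a nitrile ylide to an alkyne.

The 4-fluorophenyl member and the hydrogen member take the same alkyne and end in the same kind of ring. In that alkyne, C8 carries a methyl group and C2 carries a furan ring. On the left-hand side of each reaction, the alkyne stands beside a separate nitrile ylide, whose chain runs from C3 through N6, the atom with the formal plus charge, to C4, a methylene end with the formal minus charge. The right-hand side of each reaction is one neutral molecule with a five-membered ring made up of C2, C3, N6, C4 and C8. Two bonds form: C3-C2 and C4-C8. Each new bond joins an end atom of the ylide chain to an alkyne carbon. C2-C8, a triple bond on the left-hand side, is a double bond in the ring. The carbon-nitrogen triple bond of the ylide is also a double bond in the ring. The two formal charges are gone on the right-hand side.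

The one group that changes sits on C3. The 4-fluorophenyl member has a 4-fluorophenyl group there, and the hydrogen member has a hydrogen atom. On both sides of each reaction, that group stands directly on C3, one of the atoms that gains a new bond.

The four numbers rest on the structures optimised at B3LYP-D3(BJ)/def2-SVP, on which the harmonic frequencies are computed at the same level; the level B3LYP-D3(BJ)/def2-SVP and the gas phase are common to the four reaction energies; either member's reaction energy is a difference between the separate, relaxed molecules of the two sides: right-hand side less left-hand side; two reaction energies within 1.0 kcal/mol of each other are too close to call; otherwise the more negative one is named as the lower; the conditions behind a free energy are an ideal gas at 1 atm for each molecule, and 298.15 K; two molecules end as one in both reactions: translation and rotation are given up for vibration, a loss of entropy that the free energy counts and the electronic energy does not.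

The 4-fluorophenyl member has a reaction energy of -89.2 kcal/mol in electronic energy, the hydrogen member one of -89.8 kcal/mol; neither is named as the lower, since 0.6 kcal/mol is too close to call.

In free energy the reaction energy of the 4-fluorophenyl member is -67.7 kcal/mol and that of the hydrogen member -69.7 kcal/mol; the difference comes to 2.0 kcal/mol, and the lower value belongs to the hydrogen member.

Run the hydrogen member's reaction forwards and the 4-fluorophenyl member's backwards, on paper: the energy of that exchange is the hydrogen member's reaction energy less the 4-fluorophenyl member's.

The step from electronic energy to free energy changes the reaction energy of the 4-fluorophenyl member by +21.5 kcal/mol and that of the hydrogen member by +20.1 kcal/mol; the difference between the two changes by 1.4 kcal/mol, from -0.6 kcal/mol to -2.0 kcal/mol.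

For 175 counted pairs from 187 reactions of the class, one reaction energy shifts by 19.3 kcal/mol and a pair's difference by 0.4 kcal/mol (median sizes); in eight pairs out of ten the difference changes by 0.8 kcal/mol at most; of 99 pairs with a lower member in electronic energy, that member is still the lower in free energy in 82, the other one in none, and the call is too close in 17; the pairs counted for the class include this pair.

Given a further pair from this class, the difference in free energy can be put equal to the one in electronic energy, a rule that is off by 0.8 kcal/mol or less eight times out of ten; in 82 of the 99 ranked pairs the lower member stays the same; single reaction energies are shifted at least twice as much, 19.3 kcal/mol against 0.4 kcal/mol in the median; whether the harmonic treatment is right in itself, these counts do not say.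

In this pair the difference changes by 1.4 kcal/mol, outside the rule's 0.8 kcal/mol; the call is too close in electronic energy; in free energy the lower reaction energy belongs to the hydrogen member.

How often such an estimate holds was counted on some computed cases of the class; for further cases it may hold less often.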